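Let us begin with the drawing, so keep `CC(C)(C)O[C@@H:7](C)/[CH:5]=[CH:9]\[CH:1]=[CH2:2]` in front of you. What sits on C7? You find H7, a methyl group and a tert-butoxy group, bound through its oxygen, and C7 also carries the chain. Beside C7 stands C5, double-bonded to C9. C9 is singly bonded to C1, and C1 is double-bonded to C2, the methylene end. As drawn, C7 and C1 stand cis across C5-C9.

What must change? H7-C2 forms and H7-C7 breaks. C7-C5 rises to a double bond, C9-C1 rises to a double bond, C5-C9 drops to a single bond and C1-C2 drops to a single bond. Read that as a drawing: H7 moves from C7 to C2, and the double bonds shift along the chain. The methylene end becomes a methyl group. The methyl group and the tert-butoxy group on C7 both stay where they are bonded, and neither of their bonds to C7 stands among those that change.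

Where is the fork, then? The list of bonds gives you none, for both paths make and break the same ones. The paths go by their products. The EZ-alkenes path ends at `[CH3:2]/[CH:1]=[CH:9]\[CH:5]=[C:7](/C)OC(C)(C)C`, and the ZZ-alkenes path ends at `[CH3:2]/[CH:1]=[CH:9]\[CH:5]=[C:7](\C)OC(C)(C)C`. Compare the two at the new C7-C5 double bond. On the EZ-alkenes side the tert-butoxy group stands trans to C9, and on the ZZ-alkenes side it stands cis to C9. The methyl group takes the other position each time.

What would you expect from the structures alone? The forecaster reasoned that the group ending up cis to C9 would have to sit inward during the shift. It expected the tert-butoxy group to sit there on the ZZ-alkenes path, pressed against the inward hydrogen on C2. It expected the methyl group to sit there on the EZ-alkenes path. The forecaster judged that the inward place would punish a tert-butoxy group far more than a methyl group. The forecaster expected that the EZ-alkenes transition state would lie lower, and it guessed a figure for the gap from swapping the one group for the other.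

What follows is electronic energy at ωB97M-V/def2-TZVP on geometries from B3LYP-D3(BJ)/def2-SVP in the gas phase wherever nothing else is named, with each barrier counted from the reactant at its lowest located minimum. On the order of the two paths, the blind forecast that the EZ-alkenes path would have the lower barrier holds: the barrier in electronic energy above the reactant at its lowest located minimum at ωB97M-V/def2-TZVP//B3LYP-D3(BJ)/def2-SVP in the gas phase on the ZZ-alkenes path, 40.1 kcal/mol, is higher than that on the EZ-alkenes path, 37.6 kcal/mol.

How do the two transition states look? Follow the hydrogen on each path. H7-C2 at the EZ-alkenes transition state, 1.43 Å, and H7-C7, 1.42 Å, are about the same. Turning to the ZZ-alkenes path, H7-C2 at the ZZ-alkenes transition state, 1.44 Å, and H7-C7, 1.43 Å, are about the same.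

How far have these bonds come? The bond orders are of Wiberg's kind, in the IAO basis, at B3LYP-D3(BJ)/def2-SVP. At the EZ-alkenes transition state, H7-C7 and H7-C2 are about equally far along, and at the ZZ-alkenes transition state, H7-C7 and H7-C2 are about equally far along. As for the position on the path, the transition state is central in both paths. Set side by side, the two paths are about the same in the H7-C2 distance, the H7-C7 distance, the share of its change in bond order that H7-C2 has made and the share of its change in bond order that H7-C7 has made, all at the transition state.

What does that leave for the verdict? The EZ-alkenes path is favoured over the ZZ-alkenes path, of the paths computed, and the barrier in electronic energy above the reactant at its lowest located minimum at ωB97M-V/def2-TZVP//B3LYP-D3(BJ)/def2-SVP in the gas phase of the EZ-alkenes path lies 2.5 kcal/mol below that of the ZZ-alkenes path. The blind forecast of 2.5 kcal/mol for the gap by which the EZ-alkenes path would lie below the other, both barriers taken in electronic energy above the reactant at its lowest located minimum at ωB97M-V/def2-TZVP//B3LYP-D3(BJ)/def2-SVP in the gas phase, came out exactly right, which counts as a hit.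

And what about the two products? The reaction energy in electronic energy between the separate, relaxed molecules of the two sides at ωB97M-V/def2-TZVP//B3LYP-D3(BJ)/def2-SVP in the gas phase on the ZZ-alkenes path, -5.0 kcal/mol, and that on the EZ-alkenes path, -4.5 kcal/mol, are about the same. Finally, place the two barriers side by side once again, and you read that the barrier in electronic energy above the reactant at its lowest located minimum at B3LYP-D3(BJ)/def2-SVP in the gas phase on the EZ-alkenes path, 33.1 kcal/mol, is lower than that on the ZZ-alkenes path, 34.9 kcal/mol.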